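`C/[N:8]=[N+:5](\C)[N-:4]C1CC1.FC(F)[C:2]#[CH:6]`

The ring of atoms in which the bonds change has five members at the saddle point, N8, N5, N4, C2 and C6, in this reaction: `C/[N:8]=[N+:5](\C)[N-:4]C1CC1.FC(F)[C:2]#[CH:6]>>C[N:8]1[N:5](C)[N:4](C2CC2)[C:2](C(F)F)=[CH:6]1`. As drawn, from left to right, this step is a 1,3-dipolar cycloaddition of an azimine to an alkyne.

Left-hand molecule, so I can redraw it from memory: a chain of three nitrogens, N8, N5 and N4, with a double bond between N8 and N5 and a single bond between N5 and N4. N5 carries the formal positive charge and N4 the formal negative charge. N8 and N5 each bear a methyl group, and N4 bears a cyclopropyl group.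

Right-hand molecule: a terminal alkyne, with C2 and C6 joined by a triple bond. C6 bears the hydrogen and C2 bears a difluoromethyl group.

Now the pairing, as drawn. The two outer nitrogens of the chain meet the two alkyne carbons: the methyl-bearing N8 goes to the hydrogen-bearing C6, and the cyclopropyl-bearing N4 goes to the difluoromethyl-bearing C2. N8-C6 forms. N4-C2 forms. Those are the only two new bonds, and no bond breaks. N8-N5 drops to a single bond. C6-C2 is drawn triple on the left of the arrow and double on the right. N5-N4 is drawn single on both sides.

New in the product is a five-membered ring of three adjacent nitrogens and two carbons, its one double bond lying between C2 and C6, with no formal charge left on any atom. Each ring atom keeps its substituent: methyl on N8 and N5, cyclopropyl on N4, difluoromethyl on C2, hydrogen on C6.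

B3LYP-D3(BJ)/def2-SVP, gas phase, for energies, geometries and harmonic frequencies alike; in this class two molecules meet at the saddle point, and both barriers count from the separated molecules. Vibrations keep half a quantum each even at absolute zero: the zero-point energy; its change on the way to the saddle point goes into the barrier. 6.8 kcal/mol in electronic energy, 7.9 kcal/mol with zero-point energy: a correction of +1.1 kcal/mol. 338 reactions counted for the class: a median correction of +1.0 kcal/mol, four in five between +0.7 kcal/mol and +1.3 kcal/mol. For a further reaction of the class: its electronic barrier plus 1.0 kcal/mol, margin 0.3 kcal/mol: enough in at least four of five counted reactions. Here: 6.8 kcal/mol plus 1.0 kcal/mol makes 7.8 kcal/mol, against 7.9 kcal/mol computed: 0.1 kcal/mol apart, inside the margin.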